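The forecaster could see the drawn structures and the bonds that change; it could see no number from any calculation. The drawing is `[nH]1c2c(c(Nc3cc(F)ccc3)nc(n2)N([C:4](=[O:8])[O:5][C:7](C)([CH3:1])C)CCO)cn1>>C[C:7](C)=[CH2:1].[OH:8][C:4](=[O:5])N(CCO)c1nc2c(c(Nc3cc(ccc3)F)n1)cn[nH]2`. The drawing shows a loss of isobutene from a tert-butyl carbamate.

What can anyone read off it? On the left, O5 carries a tert-butyl group, whose central carbon C7 bears C1 and two further methyl groups. O5 is also bonded to C4, which has O8 as its carbonyl oxygen and a nitrogen bearing a hydroxyethyl arm and a fused ring system. On the right, the former H1 sits on O8, C4-O8 has become a single bond, C4-O5 has become a double bond and C7 is double-bonded to C1. O8-H1 forms, C7-O5 breaks and C1-H1 breaks, all in the same step. What has to be known is how high the barrier stands, and what the breaking and forming bonds look like at the saddle point.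

The forecaster pictured O8 taking H1 from a methyl group as an internal base. It reasoned that cleavage of C7-O5 would outrun the proton transfer. It expected C7 to develop tertiary carbocation character and the carbamate group to develop carboxylate-like character. The forecaster judged that the fused pyrimidine ring would draw on the lone pair of the nitrogen at C4. It reasoned that this would weaken O8 as a base and would improve the leaving group, so that the two effects would largely offset each other. It argued that in the gas phase nothing would stabilise the charge separation, and that this should tell on the barrier. At the transition state it expected ion-pair-like character and a greatly stretched C7-O5 bond. The forecaster expected the proton to be in flight between C1 and O8. It reasoned that the stronger basicity of oxygen and the late transfer should fix the length of the forming O8-H1 bond.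

What kind of calculation is to answer this? The origin of both energies and geometries is OrbMol v2, a neural network potential. The potential was built to copy ωB97M-V with def2-TZVPD. A small network trained on related steps at the potential's target DFT level corrected each electronic energy. Energies are gas-phase electronic energy, measured from the minimum on the reactant side.

How high, then, is the barrier? The calculation finds a barrier that comes to 42.3 kcal/mol. The blind guess of 38.0 kcal/mol for the barrier lay 4.3 kcal/mol too low. The path was traced from one initial conformer.

What does the whole step cost between its two sides? The balance comes to a 12.6 kcal/mol reaction energy, between the path's two minima, where the products stay together as one complex.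

Next comes the state of the bonds. The bond orders are Wiberg's, computed with GFN2-xTB. How far has each one changed? Around H1 the saddle point has a C1-H1 bond order of 0.52 in the transition structure and an O8-H1 bond order of 0.30. Around C4 stand a C4-O8 bond order of 1.35 and an O5-C4 bond order of 1.48. Around C7 stand a C7-O5 bond order of 0.20 and a C7-C1 bond order of 1.37.

What do the distances add? For the bond that H1 gives up, the optimised structures have a C1-H1 separation of 1.09 Å at the reactant end and C1-H1 at 1.27 Å at the saddle.

The carbon-oxygen bond is the next one to ask about. The computed geometries put C7-O5 at 1.46 Å at the start of the path and C7-O5 at 2.17 Å in the transition state. The guess of 2.40 Å for C7-O5 lay 0.23 Å too long.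

That leaves the new bond to H1. In the calculation stand O8-H1 at 0.98 Å at the product end and O8-H1 at 1.37 Å at the saddle. The guess of 1.30 Å for O8-H1 ended up 0.07 Å too short. Electronic energies include no zero-point energy, and a hydrogen moves in this step.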